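Student: Which bonds have to be made and which broken in this step, `c1ccc(-[c:3]2nc[cH:6][n:5][n:4]2)cc1.FC(F)(F)[C:1]#[CH:8]>>FC(F)(F)[c:1]1[c:3](-c2ccccc2)nc[cH:6][cH:8]1.[N:5]#[N:4]`?

Tutor: C3-C1 and C6-C8 have to be made, and C3-N4 and N5-C6 have to be broken. As drawn, from left to right, this step is a Diels-Alder reaction of a triazine or pyridazine with an alkyne in which dinitrogen leaves in the same kinetic step. From the saddle point the path followed at this level leads down to the aromatic ring and dinitrogen and passes the bicyclic adduct's geometry without stopping at a minimum.

On the left stand two molecules. One is `c1ccc(-[c:3]2nc[cH:6][n:5][n:4]2)cc1`, a six-membered ring of three nitrogen atoms and three carbon atoms with a phenyl group on one carbon. That carbon is C3. Walking round from it, the ring runs through an unlabelled nitrogen, an unlabelled carbon with its hydrogen, C6 with its hydrogen, then N5 and N4, and N4 is bonded back to C3. The other molecule is `FC(F)(F)[C:1]#[CH:8]`, an alkyne: C1 and C8 share a triple bond, C1 carries the trifluoromethyl group and C8 a hydrogen.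

On the right stand `FC(F)(F)[c:1]1[c:3](-c2ccccc2)nc[cH:6][cH:8]1`, a six-membered ring of five carbon atoms and one nitrogen atom, and `[N:5]#[N:4]`, dinitrogen. In the new ring the chain C3, C1, C8, C6 stands where the reactant ring had C3, N4, N5, C6. The new bond C3-C1 joins the carbon bearing the phenyl group to the carbon bearing the trifluoromethyl group, so these two groups sit on neighbouring ring atoms of the product. The new bond C6-C8 joins two carbons that each bear a hydrogen. N4 and N5 carry no substituent, and they are the two atoms of the dinitrogen molecule.

Only the level of the energy changes: the geometries are those of B3LYP-D3(BJ)/def2-SVP; reaction energies are differences between the separate, relaxed molecules of the two sides; all energies are electronic energies in the gas phase. The reaction energy of this step is -95.6 kcal/mol at B3LYP/def2-SVP, -99.7 kcal/mol at B3LYP-D3(BJ)/def2-SVP, a shift of -4.1 kcal/mol. Over 156 counted steps of this class, the shift has a median of -3.9 kcal/mol, eight of ten from -5.6 kcal/mol to -2.8 kcal/mol; among those counted, this step lies inside that span. Given a further step of the class, take 3.9 kcal/mol off the value at B3LYP/def2-SVP, and the result estimates its reaction energy at B3LYP-D3(BJ)/def2-SVP, allowing 1.7 kcal/mol (how far the span above reaches from its median); the margin tells how well the one level can stand in for the other in this class, not how accurate either is. On this step: -95.6 kcal/mol less 3.9 kcal/mol gives -99.5 kcal/mol, where B3LYP-D3(BJ)/def2-SVP gives -99.7 kcal/mol; the difference, 0.2 kcal/mol, is inside the margin.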